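`Clc1ccc(/[CH:1]=[S+:4]/[O-:9])cc1.FC(F)(F)[C:5]#[CH:2]>>FC(F)(F)[C:5]1=[CH:2][C@H:1](c2ccc(Cl)cc2)[S:4][O:9]1`

`Clc1ccc(/[CH:1]=[S+:4]/[O-:9])cc1.CC[C:5]#[CH:2]>>CC[C:5]1=[CH:2][C@@H:1](c2ccc(Cl)cc2)[S:4][O:9]1`

The two reactions drawn here belong to one class: read from left to right, each is a 1,3-dipolar cycloaddition of a sulfine (a thiocarbonyl oxide) to an alkyne.

The two structures differ at a single position: C5 of the alkyne bears a trifluoromethyl group in the trifluoromethyl member and an ethyl group in the ethyl member. The other alkyne carbon, C2, carries a hydrogen atom in both. The partner of each alkyne is the same sulfine. Its carbon, C1, bears a hydrogen atom and a para-chlorophenyl ring and is joined by a double bond to S4, which has a formal positive charge. S4 is in turn bonded to O9, which has a formal negative charge. In both reactions two bonds form, C1-C2 and O9-C5, and no bond breaks as drawn. The C1-S4 double bond drops to a single bond, and the C2-C5 triple bond drops to a double bond. The varied group therefore sits directly on a reacting atom, one that gains a bond to O9. Each product is a neutral five-membered ring made up of O9, S4, C1, C2 and C5, in which the sulfur and oxygen atoms are neighbours. In this ring C1 is a stereocentre carrying the hydrogen atom and the para-chlorophenyl ring, while C5 carries the varied group.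

Both media are asked on one set of geometries, optimised in the gas phase; the zero of both barriers is the separated molecules; which barrier is the lower is said only for gaps over 1.0 kcal/mol; every barrier below is an electronic energy at B3LYP-D3(BJ)/def2-SVP. In the gas phase, the trifluoromethyl member has a barrier of 8.3 kcal/mol and the ethyl member one of 9.1 kcal/mol; the gap, 0.8 kcal/mol, is too close to call. The barriers in a conductor-like polarizable continuum model of toluene are 9.2 kcal/mol for the trifluoromethyl member and 10.9 kcal/mol for the ethyl member, a gap of 1.7 kcal/mol with the trifluoromethyl member as the lower. The trifluoromethyl member's barrier moves by +0.9 kcal/mol from the gas phase to the conductor-like model of toluene, the ethyl member's by +1.8 kcal/mol; the gap, the ethyl member's barrier less the trifluoromethyl member's, goes from +0.8 kcal/mol to +1.7 kcal/mol: a move of 0.9 kcal/mol. For the 562 pairs counted in this class, which 457 reactions make up, barriers move by 1.6 kcal/mol in the median, gaps by 0.2 kcal/mol, each taken without its sign; in eight of ten pairs the gap moves by 0.5 kcal/mol at most; of the 276 pairs whose gap is called in the gas phase, the order is kept in the conductor-like model of toluene by 243, turned round by none and too close to call for 33; this pair is among those counted. Should a further pair of this class come up, the gap in the conductor-like model of toluene is estimated as the gap in the gas phase, plus or minus 0.5 kcal/mol in eight cases of ten; the barriers themselves move at least twice as far: 1.6 kcal/mol in the median against 0.2 kcal/mol; these numbers are on the change of medium alone, not on how true the continuum model is. With 0.9 kcal/mol, the move of this pair's gap lies beyond the 0.5 kcal/mol that eight of ten keep; the order of the two is too close to call in the gas phase and called in the conductor-like model of toluene, with the trifluoromethyl member the lower.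

How often such an estimate holds was counted on some computed cases of the class; for further cases it may hold less often.

The def2-SVP basis is too small for the bonds of oxidised sulfur. Outside that comparison, on the same geometries, the more reliable ωB97M-V/def2-TZVP gives gas-phase barriers of 17.0 kcal/mol for the trifluoromethyl member and 17.8 kcal/mol for the ethyl member.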